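Read the drawing first, `O[C:6](O)=[O:5].N[CH:2]=[CH2:9]>>N[CH:2]1[O:5][C:6](O)(O)[CH2:9]1`: an amino group sits directly on C2, and two hydroxyl groups sit directly on C6. What changes in this step is this: a carbon-carbon bond forms, a carbon-oxygen bond forms, a carbon-carbon double bond becomes a single bond and a carbon-oxygen double bond becomes a single bond; the class of this step holds steps that start from two molecules, taken from a public data set and computed anew, that share one pattern of such changes with it. The sorting looks at the changing bonds and at which of them share an atom, at nothing beyond in the molecules; the members hold up to 10 non-hydrogen atoms.

The left-hand molecule is carbonic acid, a single carbon, C6, with a double bond to O5 beside its two hydroxyl groups. The right-hand molecule is vinylamine, a two-carbon alkene with C2 and C9 as its double-bonded pair. C2 also carries one hydrogen. C9 is a methylene end with two hydrogens and no other group. Both molecules are neutral as drawn. The new connections run across from one molecule to the other. C6-C9 forms, joining the methylene end to the acid carbon, and O5-C2 forms, joining the oxygen to the carbon with the amino group. C2-C9 drops to a single bond, and C6-O5 drops to a single bond. The product, `N[CH:2]1[CH2:9][C:6](O)(O)[O:5]1`, is one molecule with a new four-membered ring of C2, O5, C6 and C9. C2 now bears the amino group, one hydrogen, O5 and C9. C6 now bears both hydroxyl groups, O5 and C9. O5 has single bonds to C2 and C6, and C9 has its two hydrogens and single bonds to the same two carbons.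

In this class two molecules meet at the saddle point; its barriers here are measured from the separated molecules, at B3LYP-D3(BJ)/def2-SVP, on that level's own geometries and harmonic frequencies, each gas ideal at 1 atm, 298.15 K. Zero-point energy, thermal enthalpy and entropy all change on the way up; the first two changes, and minus the temperature times the third, make the electronic barrier a free energy of activation. A correction of +12.5 kcal/mol leads from this step's barrier of 37.6 kcal/mol in electronic energy to 50.1 kcal/mol in free energy. By itself the entropy term is +12.6 kcal/mol: two molecules that moved freely are one unit at the saddle point, and that motion is now vibration. Four in five of 181 counted steps of the class show a correction from +12.1 kcal/mol to +15.3 kcal/mol, median +13.7 kcal/mol; this step's correction lies inside that range. With only the electronic barrier of a further step in hand: add 13.7 kcal/mol, keep 1.6 kcal/mol as margin; at least four of five counted steps lay inside. The rule's answer for this step is 51.3 kcal/mol, the calculated barrier 50.1 kcal/mol; they part by 1.2 kcal/mol: inside the margin.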